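Let us begin with what the forecaster could see, and what it could not: it had the structures, the bonds that change, the level and the medium, and it had no number from the calculation. We write the step on the board: `[c:9]1(O)ccc([cH:3][cH:1]1)C(S[C@]12[C@H](C(NC1=O)=O)[C@@H](CC2)O)=O.F[C:5](F)F>>C1C[C@H]([C@@H]2[C@@]1(SC(C1[CH:3][C@@H:1]([C:9](O)=CC=1)[C:5](F)(F)F)=O)C(=O)NC2=O)O`. In kind, the step is an attack of a small carbon radical at a carbon of a six-membered aromatic ring.

Let us read the drawing. C9 carries the hydroxyl group, C1 is its neighbour in the ring, and C3 is the ring neighbour of C1 on the other side. The thioester group stands on the ring carbon next to C3. C5 is the radical carbon with its three fluorines, and C1-C5 is the one bond that forms. In the product, C1 carries the trifluoromethyl group and a hydrogen, and C3-C1 and C1-C9 are drawn as single bonds.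

The forecaster reasoned that the trifluoromethyl radical is highly reactive and strongly electron-poor. It reasoned that the new carbon-carbon bond is strong, and that the step should be clearly exothermic even at the cost of the aromatic ring. The forecaster inferred an early transition state from this. The forecaster thought the oxygen lone pair of the hydroxyl group should suit an electrophilic radical at C1. It judged that the thioester carbonyl should withdraw electron density only modestly from C1. The forecaster assumed that the remote bicyclic imide would play no direct role. The forecaster argued that an electronic energy carries no entropy cost, and it named a figure for the barrier on those grounds. The forecaster expected the forming C1-C5 bond to stand well beyond its final length, and it named a figure for that too.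

Let us turn to the calculation. Gas-phase electronic energy is meant, measured from the separate molecules. The origin of both geometries and energies is OrbMol v2 (a neural network potential).

How high is the climb? The computation yields a barrier that comes to 3.6 kcal/mol. The blind forecast of 3.0 kcal/mol for the barrier proved 0.6 kcal/mol too low. For the step as a whole we write down a -22.2 kcal/mol reaction energy between the separated, relaxed molecules of the two sides. The path was followed from one starting conformer.

Now we look at the two ring bonds at C1. The reactant shows a C3-C1 length of 1.38 Å at the reactant end of the path and a C1-C9 distance of 1.39 Å at the path's start. The transition state has C3-C1 at 1.41 Å in the transition state and a C1-C9 distance of 1.42 Å at the transition state. The product has C3-C1 measuring 1.50 Å at the path's product end and a C1-C9 distance of 1.50 Å at the product end.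

That leaves the new bond. The product carries C1-C5 at 1.53 Å at the path's end, and the optimised saddle point has C1-C5 measuring 2.19 Å in the transition structure. The forecast of 2.30 Å for C1-C5 ended up 0.11 Å too long. The potential stands in for ωB97M-V/def2-TZVPD. One shift fitted to DFT on like steps raised the energy of the separated reactants by four tenths of a kcal/mol.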